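`CO[C@@:2]12[CH:1]=[CH:3][C@@H:7]([CH2:4][CH2:10]1)[C:5]([N+](=O)[O-])=[C:6]2C(F)(F)F`

Look at two bonds, C2-C10 and C7-C4, in this reaction: `CO[C@@:2]12[CH:1]=[CH:3][C@@H:7]([CH2:4][CH2:10]1)[C:5]([N+](=O)[O-])=[C:6]2C(F)(F)F>>CO[c:2]1[cH:1][cH:3][cH:7][c:5]([N+](=O)[O-])[c:6]1C(F)(F)F.[CH2:4]=[CH2:10]`. As drawn, from left to right, this step is a retro-Diels-Alder loss of an alkene from a bicyclooctadiene to an arene. What happens to those two bonds? Each of them breaks, and you will find no new bond between atoms that were apart in the reactant. Now, what is the reactant? It is a bicyclic molecule, `CO[C@@:2]12[CH:1]=[CH:3][C@@H:7]([CH2:4][CH2:10]1)[C:5]([N+](=O)[O-])=[C:6]2C(F)(F)F`, with C2 and C7 as its bridgeheads. Three bridges join them: C1 and C3, linked by a double bond; C5 and C6, linked by a double bond; and the two methylene carbons C4 and C10. What sits at the reacting atoms? C2 carries a methoxy group, and C7 carries one hydrogen. C5 carries the nitro group, and C6 carries the trifluoromethyl group. C1 and C3 each carry one hydrogen. Where do the two methylene carbons end up? They leave as ethene, `[CH2:4]=[CH2:10]`, and C4-C10 rises to a double bond. And the other six carbons? C2, C1, C3, C7, C5 and C6 make up the six-membered ring of the arene `CO[c:2]1[cH:1][cH:3][cH:7][c:5]([N+](=O)[O-])[c:6]1C(F)(F)F`. Around that ring, C2-C1, C2-C6, C3-C7 and C7-C5 gain double-bond character, while C1-C3 and C5-C6, the two double bonds of the reactant, become ring bonds of the arene. One level serves throughout, B3LYP-D3(BJ)/def2-SVP, and the energies are electronic; every structure stays as optimised in the gas phase; a solvent model changes the energy alone; each barrier stands above the reactant at its lowest located minimum. From the gas phase to a conductor-like polarizable continuum model of toluene this step's barrier goes from 26.3 kcal/mol to 25.9 kcal/mol, a shift of -0.4 kcal/mol with the change of medium. In the class as counted, 158 steps, the shift of the barrier has -0.4 kcal/mol as its median and -0.6 kcal/mol to -0.1 kcal/mol as the span of eight in ten; this step belongs to those counted and lies within that span. Should a further step of the class come up, take 0.4 kcal/mol off its barrier in the gas phase to estimate the one in the conductor-like model of toluene; that estimate has a margin of 0.3 kcal/mol (so far does the span reach from its median); that margin is on the change of medium alone; more than half of the median shift is margin here (0.3 kcal/mol of 0.4 kcal/mol): the direction carries to a further step, the size much less so. Put to this step, the rule gives 26.3 kcal/mol less 0.4 kcal/mol, or 25.9 kcal/mol: to the tenth the barrier computed in the conductor-like model of toluene; had nothing been taken off, 0.4 kcal/mol would lie between the two.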